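`CCOC(=O)[C@H]1[C@H](C)[C@:7]2(C)[N:2]=[N:6][C@H:3]1[N:1]=[N:8]2`

Let me start with what sits on the reacting atoms. C7 carries a methyl group, and its carbon neighbour carries a second methyl group. C3 carries a hydrogen, and its carbon neighbour carries the ethyl ester group. C7 and C3 are the two bridgeheads. Three bridges join them, each two atoms long. N2 and N6 make one, N1 and N8 make another, and the two saturated carbons make the third.

Here is the step as drawn: `CCOC(=O)[C@H]1[C@H](C)[C@:7]2(C)[N:2]=[N:6][C@H:3]1[N:1]=[N:8]2>>CCOC(=O)[C@H]1[C@H](C)[C:7](C)=[N:2][N:6]=[CH:3]1.[N:1]#[N:8]`

The step drawn here, read from left to right, is a retro-Diels-Alder loss of dinitrogen from the bridged adduct of an azine and an alkene or allene.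

I read the changes off the two sides. C7-N8 breaks. N1-C3 breaks. N1 and N8 leave as dinitrogen, and N8-N1 rises to a triple bond. In the other nitrogen bridge, N6-N2 drops to a single bond. C7-N2 rises to a double bond, and C3-N6 rises to a double bond. What remains is a six-membered ring. That settles the bookkeeping, and I move on.

How easy should this be? The forecaster reasoned that dinitrogen would be the most favourable fragment conceivable. The forecaster judged that such a cage would be too fleeting to isolate. The forecaster expected a step that would go easily. The forecaster argued that the new triple bond and the conjugated azine should outweigh the two lost carbon-nitrogen single bonds. It expected a downhill step in electronic energy.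

Now I need the height of the climb. Energies are given in electronic energy at ωB97M-V/def2-TZVP//B3LYP-D3(BJ)/def2-SVP in the gas phase and a barrier is counted from the reactant at its lowest located minimum, unless something else is named. The calculation gives a 12.3 kcal/mol barrier at ωB97M-V/def2-TZVP//B3LYP-D3(BJ)/def2-SVP in the gas phase, in electronic energy, above the reactant at its lowest located minimum. The blind forecast of 18.0 kcal/mol for the barrier in electronic energy above the reactant at its lowest located minimum at ωB97M-V/def2-TZVP//B3LYP-D3(BJ)/def2-SVP in the gas phase proved 5.7 kcal/mol too high.

Next I keep the same structures and change only the level. With the saddle point and the minima on both sides kept as optimised at B3LYP-D3(BJ)/def2-SVP, the barrier in electronic energy above the reactant at its lowest located minimum in the gas phase comes to 9.4 kcal/mol at B3LYP-D3(BJ)/def2-SVP, 11.9 kcal/mol at M06-2X/6-31G(d), 13.8 kcal/mol at ωB97X-D/def2-SVP, 12.7 kcal/mol at ωB97X-D/def2-TZVP and 12.3 kcal/mol at ωB97M-V/def2-TZVP. I take the shifts one at a time. Set against B3LYP-D3(BJ)/def2-SVP, M06-2X/6-31G(d)//B3LYP-D3(BJ)/def2-SVP raises the barrier, counted from the reactant at its lowest located minimum, by 2.5 kcal/mol; both barriers are in electronic energy in the gas phase. Next, set against B3LYP-D3(BJ)/def2-SVP, ωB97X-D/def2-SVP//B3LYP-D3(BJ)/def2-SVP raises the barrier, counted from the reactant at its lowest located minimum, by 4.4 kcal/mol; both barriers are in electronic energy in the gas phase. Finally, set against B3LYP-D3(BJ)/def2-SVP, ωB97X-D/def2-TZVP//B3LYP-D3(BJ)/def2-SVP raises the barrier, counted from the reactant at its lowest located minimum, by 3.3 kcal/mol; both barriers are in electronic energy in the gas phase.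

Where does the step lead? The step ends on a reaction energy of -38.1 kcal/mol at ωB97M-V/def2-TZVP//B3LYP-D3(BJ)/def2-SVP in the gas phase, in electronic energy, between the minima at the two ends of the path. I also note a reaction energy of -36.4 kcal/mol at B3LYP-D3(BJ)/def2-SVP in the gas phase, in electronic energy, between the minima at the two ends of the path. Then comes a reaction energy of -36.1 kcal/mol at ωB97M-V/def2-TZVP//B3LYP-D3(BJ)/def2-SVP in the gas phase, in electronic energy, between the separate, relaxed molecules of the two sides. The blind forecast of -55.0 kcal/mol for the reaction energy in electronic energy between the separate, relaxed molecules of the two sides at ωB97M-V/def2-TZVP//B3LYP-D3(BJ)/def2-SVP in the gas phase proved 18.9 kcal/mol too low.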